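`Oc1c[nH][n:6][cH:3]1`

The bond N6-H3 has to be made and the bond C3-H3 has to be broken: `Oc1c[nH][n:6][cH:3]1>>Oc1[cH+][nH][nH:6][c-:3]1`. A hydrogen-nitrogen bond forms and a carbon-hydrogen bond breaks: this step and the other members of its class, steps that start from one molecule, taken from two public data sets and computed anew, share this pattern of bonds. The class takes in which changing bonds share an atom and leaves out all else in a structure; in size the members go up to 9 non-hydrogen atoms.

The reactant is a hydroxypyrazole, a five-membered ring of three carbon atoms and two adjacent nitrogen atoms, with a hydroxy group on one of the carbons. C3 is a ring carbon that carries H3 as its only substituent, and its ring neighbours are N6 and the carbon bearing the hydroxy group. N6 carries no hydrogen; its second ring neighbour is the other nitrogen, which has a hydrogen of its own. H3 passes between the directly bonded ring atoms C3 and N6, with no second molecule taking part. The product is neutral overall and is drawn with two formal charges. N6 now bears the former H3, giving a ring with a hydrogen on each nitrogen. C3, left without a hydrogen, bears a formal negative charge. The ring carbon that links the hydroxy-bearing carbon to the other nitrogen has a hydrogen and bears a formal positive charge.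

Electronic energies in the gas phase, barriers from the minimum at the reactant end of the path; both levels on geometries from B3LYP-D3(BJ)/def2-SVP. This step's barrier reads 82.0 kcal/mol at B3LYP-D3(BJ)/def2-SVP and 79.7 kcal/mol at ωB97M-V/def2-TZVP, a move by -2.3 kcal/mol. Over 223 steps of the class, computed alike, that change has a median of -0.8 kcal/mol; its middle eight tenths run from -2.2 kcal/mol to +1.9 kcal/mol: this step lies under the lower end of that span. A median move of -0.8 kcal/mol is less than the scatter around it: the allowance counts for more than the median; the barrier at ωB97M-V/def2-TZVP of a next step computed alike is estimated by its barrier at B3LYP-D3(BJ)/def2-SVP with the class's median added, give or take 2.7 kcal/mol: of the steps counted, eight of ten or more bear that out. This step's own two misses: 2.3 kcal/mol with nothing added, 1.5 kcal/mol with the median added (81.2 kcal/mol against 79.7 kcal/mol); the second is within the allowance; the allowance is the longer of the span's two sides from the median, so a step beyond the end nearer the median can still lie within the allowance. The 223 steps counted include this step.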